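The 2-pyridyl member: `c1ccc([C@@H:4]2[CH:5]=[CH:2][S:9]2)nc1>>c1ccc(/[CH:4]=[CH:5]/[CH:2]=[S:9])nc1`. The 4-fluorophenyl member: `Fc1ccc([C@H:4]2[CH:5]=[CH:2][S:9]2)cc1>>Fc1ccc(/[CH:4]=[CH:5]/[CH:2]=[S:9])cc1`. Read from left to right, both reactions drawn here are of one class: each is a four-electron ring opening of a 2H-thiete.

Same in both: the reactant is a four-membered ring of three carbons and one sulfur, and the ring holds one double bond. Reading round the ring, C4 is the saturated carbon, bonded to S9 and to C5; C5 is double-bonded to C2; C2 is singly bonded to S9. Each of these three carbons carries one hydrogen. In both members S9-C4 breaks, and no bond forms. S9-C2 rises to a double bond, C5-C4 rises to a double bond, and C2-C5 drops to a single bond. The one group that differs sits directly on C4, an end of the breaking bond. In the 2-pyridyl member it is a pyridine ring joined through the carbon next to its ring nitrogen, and in the 4-fluorophenyl member a benzene ring with fluorine on the carbon opposite the point of attachment. Each aryl ring is drawn alike on both sides of the arrow. Each product is an open chain with a thioaldehyde at the C2 end and the aryl ring on C4, drawn trans to C2 across C5-C4.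

The barriers are given in electronic energy, all of them at B3LYP-D3(BJ)/def2-SVP; which barrier is the lower is said only for gaps over 1.0 kcal/mol; one set of geometries, from the gas phase, serves both media; both members' barriers are counted from the reactant at its lowest located minimum. The 2-pyridyl member comes to a barrier of 17.4 kcal/mol in the gas phase, the 4-fluorophenyl member to one of 14.0 kcal/mol; between the two lies a gap of 3.4 kcal/mol, the 4-fluorophenyl member being the lower. In a conductor-like polarizable continuum model of toluene the barrier is 16.3 kcal/mol for the 2-pyridyl member and 13.1 kcal/mol for the 4-fluorophenyl member; the 4-fluorophenyl member's is the lower by 3.2 kcal/mol. The change from the gas phase to the conductor-like model of toluene moves the 2-pyridyl member's barrier by -1.1 kcal/mol and the 4-fluorophenyl member's by -0.9 kcal/mol; the gap between the two, counted as the 4-fluorophenyl member's barrier less the 2-pyridyl member's, changes from -3.4 kcal/mol to -3.2 kcal/mol, by 0.2 kcal/mol. For the 114 pairs counted in this class, which 91 reactions make up, a gap moves by 0.2 kcal/mol in the median where a barrier moves by 0.6 kcal/mol (sizes alone), and by 0.5 kcal/mol or less in eight pairs of ten; counted over the 72 pairs whose gap is called in the gas phase: the same order in the conductor-like model of toluene in 69, the other order in none, too close to call in 3; this pair is one of those counted. Should a further pair of this class come up, the gap in the conductor-like model of toluene is estimated as the gap in the gas phase, plus or minus 0.5 kcal/mol in eight cases of ten; the barriers themselves move at least twice as far: 0.6 kcal/mol in the median against 0.2 kcal/mol; how true the continuum model is lies outside these numbers. Worked on this pair: a move of 0.2 kcal/mol, within the allowance of 0.5 kcal/mol; the order of the two holds, with the 4-fluorophenyl member the lower in the gas phase as in the conductor-like model of toluene.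

How often such an estimate holds was counted on some computed cases of the class; for further cases it may hold less often.

With the geometries unchanged, a better level, ωB97M-V/def2-TZVP, gives gas-phase barriers of 24.8 kcal/mol for the 2-pyridyl member and 21.6 kcal/mol for the 4-fluorophenyl member.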